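`FC(F)(F)[C:8]([O:7][CH2:9][C:5](F)=[CH2:4])=[NH:1]`

Notes to self on this rearrangement. Start with the ring: at the transition state the reacting atoms form a ring of six atoms, a chair, and those atoms are N1, C8, O7, C9, C5 and C4 of `FC(F)(F)[C:8]([O:7][CH2:9][C:5](F)=[CH2:4])=[NH:1]>>FC(F)(F)[C:8](=[O:7])[NH:1][CH2:4][C:5](F)=[CH2:9]`.

Walk along them on the left-hand structure, an imidate. C8 carries the trifluoromethyl group and has two other neighbours: N1, joined by a double bond and bearing its hydrogen, and O7, joined by a single bond. O7 links on to the methylene carbon C9. C9 is bonded to C5, which bears the fluorine, and C5 is double-bonded to the terminal methylene carbon C4. So N1, C8, O7, C9, C5 and C4 make an open chain in the drawing, with a double bond at each end of it.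

The two ends of that chain, N1 and C4, are the atoms that have to meet. Reading across the arrow, N1-C4 forms and O7-C9 breaks: one new bond, one lost. The other four bonds along the chain change order. C8-O7 rises to a double bond and N1-C8 drops to a single bond. C9-C5 rises to a double bond and C5-C4 drops to a single bond.

What comes out is the amide `[CH2:9]=[C:5](F)[CH2:4][NH:1][C:8](=[O:7])C(F)(F)F`. The three-carbon unit has turned end for end: C9 held the oxygen, and C4 now holds the nitrogen. The trifluoromethyl group stays on C8, the fluorine stays on C5, and the hydrogen stays on N1. No bond to any of them changes. One saddle point separates the two minima.

Each number in a solvent rests on single points at the gas-phase geometries, in electronic energy at B3LYP-D3(BJ)/def2-SVP, and is set against the gas phase; the barrier is counted from the minimum at the reactant end of the path; up to 0.5 kcal/mol counts as about the same. The calculation gives this step a barrier of 35.3 kcal/mol in the gas phase. The conductor-like model lowers the barrier by 3.4 kcal/mol in acetonitrile and lowers it by 1.8 kcal/mol in toluene. SMD lowers the barrier by 3.9 kcal/mol in acetonitrile and lowers it by 1.9 kcal/mol in toluene. The conductor-like model and SMD lie within 0.5 kcal/mol of each other in the barrier, for each solvent. By charge is meant the IAO charge. The labelled atoms are the six of the drawn chain, N1, C8, O7, C9, C5 and C4, and at them N1-C4 forms, O7-C9 breaks, C8-O7 rises to a double bond, C9-C5 rises to a double bond, N1-C8 drops to a single bond and C5-C4 drops to a single bond. Signs aside, the labelled atoms bear about as much charge at the transition state as at the reactant end of the path. Of every 100 steps computed alike whose labelled atoms bear about as much charge, signs aside, at the transition state, acetonitrile in the conductor-like model lowers the barrier in 51, leaves it about the same in 33 and raises it in 16: this step is one of the 51 with the lower barrier; in SMD acetonitrile lowers this step's barrier.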